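`O[c:1]1[n:11][n:5][o:4][n:8]1>>[N:5]#[N:11].O[C:1]#[N+:8][O-:4]` and `C1CN[C:9]2(C1)[O:10][O:3]2>>C1CN/[C:9](=[O+:10]\[O-:3])C1` are the first reaction and the second reaction, two computed ring openings that share no molecule. Do their two barriers keep their order and their distance from each other on the way from electronic energy to free energy?

What is the starting molecule of the first reaction? `O[c:1]1[n:11][n:5][o:4][n:8]1` is a single ring of five atoms. Going round, the ring runs from C1 to N11, then to N5, O4 and N8, and from N8 back to C1. It holds one carbon, three nitrogens and one oxygen. C1 bears a hydroxyl group that stands outside the ring, and this group carries the one hydrogen of the molecule.

Which bonds of this ring go? C1-N11 breaks, and O4-N5 breaks. Two bonds break and no bond forms. The two cuts lie on either side of the pair N11 and N5, and this pair leaves the ring with its own link intact.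

What is there at the end? One fragment is `[N:5]#[N:11]`, dinitrogen, with N5 and N11 drawn triply bonded. The other is `O[C:1]#[N+:8][O-:4]`, an open chain that runs from the hydroxyl group through C1 and N8 to O4. In it C1 is drawn triply bonded to N8, N8 bears a formal positive charge and O4 a formal negative one. The hydroxyl group stays on C1 throughout.

What is the starting molecule of the second reaction? `C1CN[C:9]2(C1)[O:10][O:3]2` has two rings that share the one atom C9. One ring has five atoms, four carbons and one nitrogen; the nitrogen bears a hydrogen and is joined directly to C9. The other ring has three atoms: C9, O10 and O3.

What changes in it? C9-O3 breaks, and C9-O10 rises to a double bond. One bond breaks and no bond forms. The oxygen-oxygen bond stays as drawn, and the three-atom ring opens while O3 remains tied to the molecule through O10. The product `C1CN/[C:9](=[O+:10]\[O-:3])C1` keeps the five-atom ring with its nitrogen untouched. Outside that ring, C9 now carries O10 with a formal positive charge, and O3 sits at the end of the chain with a formal negative charge.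

Where do the drawings run in parallel? Each reaction starts from one neutral molecule with a ring that holds both carbon and oxygen. Each opens that ring by bond breaking alone. Each ends with an oxygen of formal negative charge next to an atom of formal positive charge, a pair of charges that the starting molecule does not show. In each, the carbon that gives up a ring bond is drawn at the end with a multiple bond to a neighbour it already had.

Where do they part? The rings that open are of five and of three atoms. The positive charge ends on a nitrogen in one product and on an oxygen in the other. One ring is cut at two places, the other at one. The saturated carbon ring with its amine nitrogen has no counterpart in the other reaction, and neither has the hydroxyl group. Among these differences, the first reaction turns one molecule into two, the second reaction one into one; in neither is a hydrogen among the atoms whose bonds form or break.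

From where are the barriers counted, and how are they obtained? Each barrier is counted from the minimum at the reactant end of the path; all stand at ωB97M-V/def2-TZVP on geometries from B3LYP-D3(BJ)/def2-SVP in the gas phase. The frequencies at B3LYP-D3(BJ)/def2-SVP give the zero-point and thermal terms; the temperature is 298.15 K.

How high is each barrier in each kind of energy? The barrier of the first reaction, kind by kind, in kcal/mol: 25.5 (electronic energy), 22.6 (with zero-point energy), 23.3 (enthalpy), 21.9 (free energy, harmonic, 1 atm), 21.9 (free energy, low modes after Grimme, 1 M). From electronic energy to free energy, the second reaction's barrier in kcal/mol reads 26.8, 26.1 (zero-point energy added), 26.0 (enthalpy), 26.2 (free energy, harmonic, 1 atm), 26.1 (free energy, low modes after Grimme, 1 M).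

What does the step to zero-point energy do in each? By the computed frequencies, zero-point energy shifts the first reaction's barrier by -2.9 kcal/mol and the second reaction's by -0.7 kcal/mol; 2.2 kcal/mol lies between the two steps, and the lower one is the first reaction's.

Which of the steps counts for most in each reaction? Set against the others, in both reactions the step that moves the barrier most is zero-point energy: -2.9 kcal/mol in the first, -0.7 kcal/mol in the second.

How do these two zero-point steps stand among other computed reactions of their kinds? Among the 1,593 computed reactions in which one molecule ends as more the zero-point step has a median of -4.2 kcal/mol and its first and last tenth at -6.1 kcal/mol and -2.3 kcal/mol: the first reaction's, -2.9 kcal/mol, lies between these two tenths. -0.7 kcal/mol is the second reaction's zero-point step; the 5,426 computed reactions in which one molecule stays one have a median of -2.2 kcal/mol, with the first tenth at -3.9 kcal/mol and the last at -0.9 kcal/mol: it lies above the last.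

What happens where the standard state changes? From 1 atm to 1 M neither free-energy barrier moves: in each reaction one species becomes one saddle point.

Now the opening question can be taken up. Over the whole way, the second reaction's barrier is the higher in both: by 1.3 kcal/mol in electronic energy and by 4.2 kcal/mol in free energy (low modes after Grimme, 1 M), a gap wider by 2.9 kcal/mol.

And how often does such a pair behave like this one? In this pair the zero-point step is the lower for the reaction whose molecule ends as more, as in 66 of 100 pairs of this kind.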